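`C[C:7]1=[C:2](c2cccc(F)c2)[CH2:8][S:4](=O)(=O)[CH2:6]1`

Start with the groups around the reacting atoms: the sulfur S4 carries two oxygens, C8 and C6 are the methylene carbons on either side of it, C2 beside C8 bears a meta-fluorophenyl group, and C7 beside C6 bears a methyl group. The step as drawn is `C[C:7]1=[C:2](c2cccc(F)c2)[CH2:8][S:4](=O)(=O)[CH2:6]1>>C[C:7]([C:2](c1cccc(F)c1)=[CH2:8])=[CH2:6].O=[S:4]=O`. As drawn, from left to right, this step is a cheletropic loss of sulfur dioxide from a 3-sulfolene to a diene.

On the left stands one molecule, a five-membered ring made of one sulfur and four carbons. Its one carbon-carbon double bond joins C7 and C2, on the side of the ring opposite the sulfur. On the right stand two molecules. One is an open chain of four carbons in the order C8, C2, C7, C6, with a methylene end at each terminus, the aryl group on the inner carbon C2 and the methyl group on the inner carbon C7. The other is sulfur dioxide, a small molecule made of S4 and two oxygens.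

C8-S4 breaks and C6-S4 breaks, so S4 ends up with no carbon partner. No new bond joins atoms that were apart on the left. Within the carbon chain, C8-C2 rises to a double bond, C7-C6 rises to a double bond, and C2-C7 drops to a single bond.

Both levels are run on one set of geometries, from B3LYP-D3(BJ)/def2-SVP; by reaction energy is meant the difference between the separate, relaxed molecules of the two sides; the comparison is of electronic energies in the gas phase. This step's reaction energy is 10.3 kcal/mol at B3LYP-D3(BJ)/def2-SVP and 19.4 kcal/mol at ωB97M-V/def2-TZVP; that is a shift of +9.1 kcal/mol. Within the class, over 493 counted steps, the median shift is +8.8 kcal/mol and eight of ten fall between +7.6 kcal/mol and +10.1 kcal/mol; this step is among those counted and lies inside that span. On a further step of the class, the estimate of the reaction energy at ωB97M-V/def2-TZVP is the value at B3LYP-D3(BJ)/def2-SVP plus 8.8 kcal/mol, allowing 1.3 kcal/mol, as far as that span reaches from the median; that margin is on the change of level alone. Applied to this step, the rule turns 10.3 kcal/mol into 19.1 kcal/mol (plus 8.8 kcal/mol), where ωB97M-V/def2-TZVP gives 19.4 kcal/mol; the difference, 0.3 kcal/mol, is inside the margin.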